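Problem. For the rearrangement `[H]/N=[CH:4]/[CH:3](C)/[CH:5]=[N:6]\[H]>>[H]/N=[CH:4]/[NH:6]/[CH:5]=[CH:3]\C`, how high is the barrier, and which of the two bonds C4-N6 and C3-C4 is further along at the transition state? The convention for the answer: energies are given in electronic energy at B3LYP-D3/TZVP in the gas phase, unless something else is named, and a barrier is counted from the reactant as the data set optimised it on its own. The energies are the RGD1 data set's own, at B3LYP-D3/TZVP; the set assigned the saddle point to this reaction with a trained classifier and reports no path followed from it at a DFT level; bond orders and charges are ours, at B3LYP-D3(BJ)/def2-SVP on the data set's geometries.

Solution. Begin with the drawn structures. In the reactant, C3 is a saturated carbon that carries a methyl group, a hydrogen and two imine arms. One arm is attached through C4. The other arm is C5 with its double bond to N6. In the product, C4 is bonded to N6, which still bears its hydrogen, and C3 is joined to C5 by a double bond. Two bonds therefore change as drawn: C4-N6 forms and C3-C4 breaks. Beside them, C3-C5 rises to a double bond and C5-N6 drops to a single bond. The imine group on C4 is the same on both sides, so the whole arm is handed from carbon to nitrogen over the three atoms C3, C5 and N6. The reacting atoms C3, C4, N6 and C5 make a ring of four at the saddle point.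

What would one expect from the structures alone? The forecaster reasoned that a shift through four centres should be costly, because the migrating carbon would have to hold on to both termini while it rehybridises. It thought that the double bond on the migrating carbon could lean into the new bond, so the barrier should sit below that of a plain alkyl shift yet remain high. The forecaster judged the product to be the better conjugated side, and it expected a reactant-like saddle point with both changing bonds still stretched. The new bond to nitrogen was expected to be the shorter of the two, since the forecaster held that nitrogen is the better nucleophilic partner and that bonds to nitrogen should be shorter than bonds to carbon.

Now the height of the saddle point. The calculation gives a 59.5 kcal/mol barrier in electronic energy at B3LYP-D3/TZVP in the gas phase (above the reactant as the data set optimised it on its own). On that number, the blind forecast of 47.0 kcal/mol for the barrier in electronic energy at B3LYP-D3/TZVP in the gas phase (above the reactant as the data set optimised it on its own) came out 12.5 kcal/mol too low. For the balance of the two sides the calculation gives a reaction energy of -8.2 kcal/mol in electronic energy at B3LYP-D3/TZVP in the gas phase (between the molecules of the two sides, each as the data set optimised it on its own). The way back then has a reverse barrier of 67.7 kcal/mol in electronic energy at B3LYP-D3/TZVP in the gas phase (above the product as the data set optimised it on its own).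

Next the geometry of the four-membered ring. The calculation places the distances at 1.57 Å for C4-N6 and 1.84 Å for C3-C4 at the transition state. For the forming bond, the forecast of 2.05 Å for C4-N6 came out 0.48 Å too long. For the breaking bond, the forecast of 2.15 Å for C3-C4 came out 0.31 Å too long.

The remaining question is how far each bond has come, and it needs bond orders: charges are IAO charges and bond orders are Wiberg bond orders in the IAO basis, at B3LYP-D3(BJ)/def2-SVP on the data set's geometries. The calculation finds a C4-N6 bond order of 0.76 at the transition state and a C3-C4 bond order of 0.62. As shares of the change between reactant and product, C4-N6 has made 64% of its change in bond order, and C3-C4 has made 38% of its change in bond order. The comparison asked for is then plain: at the transition state, C4-N6 is further along than C3-C4. On the position of the saddle point between the two sides, on average the two forming and breaking bonds stand at 51% of their change in bond order at the transition state, and this is a central transition state.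

Answer: a barrier of 59.5 kcal/mol in electronic energy at B3LYP-D3/TZVP in the gas phase (above the reactant as the data set optimised it on its own); C4-N6 further along than C3-C4 at the transition state.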